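The ylide `[CH2-:2]/[N+:8](C)=[CH:4]/[C:7](C)=O` carries an acetyl group on C4, joined through C7, and N8 bears a methyl group, a formal positive charge and a methylene end, C2, with a formal negative charge. Its partner is the bromoalkyne `[CH:9]#[C:1]Br`, with the bromine on C1 and a hydrogen on C9. Two bonds form, C4-C1 and C2-C9, and a ring of five atoms closes through N8, as drawn in `C/[N+:8]([CH2-:2])=[CH:4]\[C:7](C)=O.Br[C:1]#[CH:9]>>C[N:8]1[CH2:2][CH:9]=[C:1](Br)[C@@H:4]1[C:7](C)=O`. The second member, `C/[N+:8]([CH2-:2])=[CH:4]\c1ccccc1.Br[C:1]#[CH:9]>>C[N:8]1[CH2:2][CH:9]=[C:1](Br)[C@@H:4]1c1ccccc1`, has a phenyl group on C4 in place of the acetyl group. C4 gains a new bond, so the change sits directly on a reacting atom.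

The forecaster reasoned that the barrier should depend on the availability of the electron pair of the ylide and on the cost of giving up its delocalisation. The forecaster argued that the acetyl group would pull charge out of the dipole and would stabilise the free ylide. It expected that conjugation to be lost as C4 pyramidalised. A phenyl group was thought to be a far weaker acceptor that would leave the dipole more nucleophilic. The forecaster concluded that the phenyl member would have the lower barrier, and it guessed a size for the gap. What follows is electronic energy at ωB97M-V/def2-TZVP on geometries from B3LYP-D3(BJ)/def2-SVP in the gas phase, with each barrier counted from the separated molecules, wherever nothing else is named. The blind forecast that the phenyl member would have the lower barrier holds: the barrier in electronic energy above the separated molecules at ωB97M-V/def2-TZVP//B3LYP-D3(BJ)/def2-SVP in the gas phase for the phenyl member, -2.1 kcal/mol, is lower than that for the acetyl member, 4.0 kcal/mol.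

In the calculation, the barrier in electronic energy above the separated molecules at ωB97M-V/def2-TZVP//B3LYP-D3(BJ)/def2-SVP in the gas phase of the phenyl member lies 6.1 kcal/mol below that of the acetyl member. For the size of this gap, the blind forecast of 4.0 kcal/mol for the gap by which the phenyl member would lie below the other, both barriers taken in electronic energy above the separated molecules at ωB97M-V/def2-TZVP//B3LYP-D3(BJ)/def2-SVP in the gas phase, came out 2.1 kcal/mol too small. For comparison, the barrier in electronic energy above the separated molecules at B3LYP-D3(BJ)/def2-SVP in the gas phase for the phenyl member, -3.9 kcal/mol, is lower than that for the acetyl member, 0.8 kcal/mol.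

Bond progress and charges come next. Charges are IAO charges and bond orders are Wiberg bond orders in the IAO basis, at B3LYP-D3(BJ)/def2-SVP. The group stands on C4. The bond to ask about next is C4-C1. The optimised structures show that C4-C1 at the transition state of the phenyl member, 2.63 Å, is longer than that bond at the transition state of the acetyl member, 2.59 Å. At the other end of the dipole stands C2, which bears no group beyond its hydrogens. For the new bond at that end, C2-C9 at the transition state of the acetyl member, 2.40 Å, is shorter than that bond at the transition state of the phenyl member, 2.59 Å. Each member also has its own balance between the two bonds. In the acetyl member, C2-C9 at the transition state of the acetyl member, 2.40 Å, is shorter than C4-C1, 2.59 Å. In the phenyl member, C4-C1 at the transition state of the phenyl member, 2.63 Å, is longer than C2-C9, 2.59 Å, and at the transition state of the phenyl member, C2-C9 and C4-C1 are about equally far along. On the position along the path, the transition state is early in both members. On the ylide carbons, the charge on C4 at the transition state of the acetyl member, -0.19 e, is more negative than that at the transition state of the phenyl member, -0.14 e, and the charge on C2 at the transition state of the acetyl member, -0.22 e, is more positive than that at the transition state of the phenyl member, -0.30 e. For the alkyne carbons, the two members are about the same in the charge on C1 and the charge on C9, all at the transition state. Where the step ends, the reaction energy in electronic energy between the separate, relaxed molecules of the two sides at ωB97M-V/def2-TZVP//B3LYP-D3(BJ)/def2-SVP in the gas phase for the acetyl member, -81.7 kcal/mol, is higher than that for the phenyl member, -96.4 kcal/mol.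

Does the C2-C9 distance go along with the barrier here?

In this pair the lower barrier in electronic energy above the separated molecules at ωB97M-V/def2-TZVP//B3LYP-D3(BJ)/def2-SVP in the gas phase goes with the longer C2-C9 distance at the transition state.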